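`COC(=O)[N-:1]/[N+:6](C)=[N:7]/C.[CH2:8]=[CH2:5]`

The bonds change in a ring of five reacting atoms at the saddle point, N1, N6, N7, C8 and C5, of the reaction `COC(=O)[N-:1]/[N+:6](C)=[N:7]/C.[CH2:8]=[CH2:5]>>COC(=O)[N:1]1[N:6](C)[N:7](C)[CH2:8][CH2:5]1`. The step drawn here, read from left to right, is a 1,3-dipolar cycloaddition of an azimine to an alkene. Note to self, start with the partners. The azimine `C/[N:7]=[N+:6](\C)[N-:1]C(=O)OC` is an open chain of three nitrogens, N1, N6 and N7. N1 is the end with the formal negative charge, and it carries the methoxycarbonyl group. N6, the middle nitrogen, has the formal positive charge and a methyl group. N7, at the other end, has a methyl group and a double bond to N6. The alkene `[CH2:8]=[CH2:5]` is just two methylene ends, C8 and C5, with a double bond between them. Two bonds form: N7-C8 and N1-C5. N7-N6 drops to a single bond, and C8-C5 drops to a single bond. New in the product `COC(=O)[N:1]1[CH2:5][CH2:8][N:7](C)[N:6]1C` is a ring of three nitrogens and two methylene carbons, in which N1 bears the methoxycarbonyl group and N6 and N7 bear one methyl group each. The two barriers are taken from the separated molecules; one level serves throughout, B3LYP-D3(BJ)/def2-SVP in the gas phase, for geometries and harmonic frequencies too; in this class two molecules meet at the saddle point. A barrier with zero-point energy is the electronic barrier plus the change in the energy that vibrations retain at absolute zero. This step's barrier is 4.6 kcal/mol in electronic energy and 6.7 kcal/mol with zero-point energy: a correction of +2.1 kcal/mol. 198 steps counted for the class: a median correction of +1.6 kcal/mol, four in five between +1.2 kcal/mol and +2.0 kcal/mol; this step's correction lies over that range. An estimate for a further step of the class: its electronic barrier and 1.6 kcal/mol on top, give or take 0.4 kcal/mol; at least four counted steps in five bear that out. Here: 4.6 kcal/mol plus 1.6 kcal/mol makes 6.2 kcal/mol, against 6.7 kcal/mol computed: 0.5 kcal/mol apart, outside the margin.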